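Start with what you can read off the two molecules, group by group. What sits on the carbodiimide `C[N:9]=[C:3]=[N:4]c1ccoc1`? A methyl group on N9 and a furan ring on N4, the ring joined through a carbon one atom removed from the ring oxygen; C3 is the central carbon of that unit. And the acid `C[C:10](=[O:1])[OH:6]`? It is acetic acid: a methyl group on C10, the carbonyl oxygen O1, and the hydroxyl oxygen O6, which bears H6. Here is the whole step as drawn: `C[N:9]=[C:3]=[N:4]c1ccoc1.C[C:10](=[O:1])[OH:6]>>C/[N:9]=[C:3](/[NH:4]c1ccoc1)[O:1][C:10](C)=[O:6]`. The step drawn here, read from left to right, is an addition of a carboxylic acid to a carbodiimide over a ring of six, giving the O-acylisourea.

What stands on the right-hand side? One molecule, `C/[N:9]=[C:3](/[NH:4]c1ccoc1)[O:1][C:10](C)=[O:6]`, built from both reactants. Which bonds are new? C3-O1 forms, linking the acid's carbonyl oxygen to the central carbon of the carbodiimide. N4-H6 forms as well, and that nitrogen now carries the hydrogen beside its furan ring. Which bond is gone? O6-H6 breaks. What becomes of the drawn double bonds? N4-C3 drops to a single bond, and O1-C10 drops to a single bond too. C10-O6 rises to a double bond, and O6, the oxygen that gave up H6, is now the carbonyl oxygen of the acetyl group on O1.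

In this class two molecules become one; the two reaction energies told here are taken between the separate, relaxed molecules of the two sides, as the product side's energy less the reactant side's; the geometries, the harmonic frequencies and the energies all come from one level, B3LYP-D3(BJ)/def2-SVP in the gas phase; 298.15 K, every species an ideal gas at 1 atm. The electronic reaction energy of this step, -20.2 kcal/mol, becomes -5.3 kcal/mol in free energy: the correction amounts to +14.9 kcal/mol. Two molecules end as one, so free motion has turned into vibration: the entropy term alone comes to +13.0 kcal/mol; the remaining +1.9 kcal/mol of the correction comes from zero-point energy and thermal enthalpy. Taking every class together, over 22,021 computed steps in which two molecules become one, none larger than 28 non-hydrogen atoms, the median correction is +18.1 kcal/mol, four in five from +16.1 kcal/mol to +19.7 kcal/mol; a step of an unknown class can go by this: add 18.1 kcal/mol to its electronic reaction energy, give or take 2.0 kcal/mol. That margin comes from the classes counted, most of them cycloadditions, and does not hold for every class: many steps that join two molecules add only about 15 kcal/mol. In this one class 49 steps are counted: median correction +15.1 kcal/mol, four fifths of them between +14.5 kcal/mol and +16.5 kcal/mol; the step told here stands inside that range. The finer rule puts the reaction energy in free energy of a further step of the class at its electronic reaction energy plus 15.1 kcal/mol, margin 1.4 kcal/mol (how far that range reaches from its median); both margins are on the correction between the two kinds of energy, neither on the level's own error. The coarser rule, worked on this step, gives -2.1 kcal/mol where the calculation has -5.3 kcal/mol: 3.2 kcal/mol apart, outside the coarser rule's margin of 2.0 kcal/mol. Worked with the class's median, -20.2 kcal/mol plus 15.1 kcal/mol comes to -5.1 kcal/mol, 0.2 kcal/mol from the computed -5.3 kcal/mol, inside the class's margin of 1.4 kcal/mol; of the two the class's rule lands nearer.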